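Bonds to make and break, by label, in `COC(OC)[CH2:5][CH2:1][N+:9](C)(C)[O-:3]>>COC(OC)[CH:5]=[CH2:1].C[N:9](C)[OH:3]`: H5-O3 forms, while H5-C5 and C1-N9 break. The step drawn here, read from left to right, is a Cope elimination. The reactant, `COC([CH2:5][CH2:1][N+:9](C)(C)[O-:3])OC`, is an amine oxide on a short carbon chain. N9 carries a formal positive charge and holds two methyl groups, the methylene carbon C1 and O3. O3 carries a formal negative charge and is bonded to N9 alone. C1 is joined to C5, a methylene carbon that holds H5 and a second hydrogen. The remaining neighbour of C5 is an unlabelled acetal carbon with one hydrogen and two methoxy groups. C5-C1 rises to a double bond. One product, `[CH2:1]=[CH:5]C(OC)OC`, is a terminal alkene, with C1 as its methylene end and the acetal carbon on C5. The other product is `C[N:9](C)[OH:3]`, a neutral hydroxylamine. In it, N9 bears the two methyl groups and O3, and O3 bears the former H5; neither atom carries a formal charge. Barriers are heights above the reactant at its lowest located minimum; the barriers told here are electronic energies, all at B3LYP-D3(BJ)/def2-SVP; a solvent model enters by single points alone, on the geometries optimised in the gas phase. This step's barrier stands at 18.9 kcal/mol in the gas phase and at 21.4 kcal/mol in a conductor-like polarizable continuum model of toluene; that makes a shift of +2.5 kcal/mol. Across the 73 steps counted in this class, the same change of medium shifts the barrier by +2.4 kcal/mol in the median, and by +1.4 kcal/mol to +3.0 kcal/mol in eight of ten; this step, itself counted, lies within that span. Where a further step of this class comes in, the barrier in the gas phase plus 2.4 kcal/mol serves as the estimate of the one in the conductor-like model of toluene, the margin being 1.0 kcal/mol, the farthest that the span runs from its median; the margin tells how well the one medium's barrier can stand in for the other's, nothing on the continuum model's accuracy. Taking this step as the case, 18.9 kcal/mol plus 2.4 kcal/mol is 21.3 kcal/mol; the calculation in the conductor-like model of toluene gives 21.4 kcal/mol, a distance of 0.1 kcal/mol, inside the margin; with nothing added the gap would be 2.5 kcal/mol. This step's gas-phase barrier is better taken from ωB97M-V/def2-TZVP, which on the same geometries gives 26.5 kcal/mol.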